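The step is `C/C=[C:8](/O)[O:9]/[CH:2]=[N:4]/N>>C/C=[C:8](/O)[N:4](N)[CH:2]=[O:9]`. Sorted by what happens to the bonds, this step stands with steps that start from one molecule, from two public data sets, recomputed alike, in which likewise a carbon-nitrogen bond forms, a carbon-oxygen bond breaks, a carbon-oxygen single bond becomes a double bond and a carbon-nitrogen double bond becomes a single bond. In the steps of one class the same bonds change and the same ones share an atom; the members have at most 9 non-hydrogen atoms.

The bond to make is C8-N4, and the bond to break is C8-O9. Alongside them, C2-O9 rises to a double bond and C2-N4 drops to a single bond. The reactant is one open chain with no ring in it. C8 is the carbon at one end of the reacting stretch: it carries a hydroxyl group, it is joined by a single bond to O9, and it has a double bond to a carbon that bears one hydrogen and a methyl group. O9 is the oxygen that links C8 to C2. C2 bears one hydrogen and has a double bond to N4. N4 stands at the other end of the stretch and carries an amino group. At the saddle point C8, O9, C2 and N4 make a ring of four atoms. In the product N4 bears C8, C2 and the amino group, C2 is the carbon of a formyl group with O9 as its oxygen, and C8 holds N4 where it held O9.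

Barriers from the minimum at the reactant end of the path, in electronic energy, in the gas phase, on geometries optimised at B3LYP-D3(BJ)/def2-SVP. At B3LYP-D3(BJ)/def2-SVP this step's barrier is 53.0 kcal/mol, at ωB97M-V/def2-TZVP 52.6 kcal/mol: a move by -0.4 kcal/mol. Eight of ten of the 50 steps of its class computed alike show a move between +0.1 kcal/mol and +4.7 kcal/mol, with a median of +1.5 kcal/mol: this step lies under the lower end of that span. Here the allowance outweighs the class's median move, +1.5 kcal/mol; for a next step of this class computed alike, add the class's median to its barrier at B3LYP-D3(BJ)/def2-SVP and allow 3.2 kcal/mol either way for the barrier at ωB97M-V/def2-TZVP: eight of ten or more of the counted steps lay inside. Taken as it is, this step's barrier at B3LYP-D3(BJ)/def2-SVP misses the one at ωB97M-V/def2-TZVP by 0.4 kcal/mol; the class's median added gives a sum of 54.5 kcal/mol, 1.9 kcal/mol away: within the allowance; on this step the median added makes the miss larger, not smaller; that allowance is the span's longer side from the median: a step can lie beyond the end nearer the median and within the allowance. This step is itself among the 50 steps counted.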